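`CC(=O)[C:7]#[N+:8][O-:4].CC/[CH:9]=[CH:2]/C`

The ring of five reacting atoms, C7, N8, O4, C2 and C9, belongs to the saddle point of this step: `CC(=O)[C:7]#[N+:8][O-:4].CC/[CH:9]=[CH:2]/C>>CC[C@@H:9]1[C:7](C(C)=O)=[N:8][O:4][C@H:2]1C`. The step drawn here, read from left to right, is a 1,3-dipolar cycloaddition of a nitrile oxide to an alkene.

Which atoms does the nitrile oxide bring? The molecule `CC(=O)[C:7]#[N+:8][O-:4]` brings the chain C7, N8, O4. C7 is joined to N8 by a triple bond, and O4 is joined to N8 by a single bond. N8 carries a formal positive charge and O4 a formal negative charge.

What else stands on that chain? C7 bears an acetyl group, a carbonyl carbon with a methyl group on it. None of the bonds of this group changes.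

Which atoms does the alkene bring? The molecule `CC/[CH:9]=[CH:2]/C` brings C9 and C2, joined by a double bond. C9 bears an ethyl group and one hydrogen, C2 bears a methyl group and one hydrogen, and the ethyl and methyl groups stand trans across the double bond as drawn.

Which bonds change? Two bonds form, and nothing breaks as drawn. The new bond C7-C9 joins the carbon end of the nitrile oxide to the alkene carbon with the ethyl group. The new bond O4-C2 joins the oxygen end to the alkene carbon with the methyl group. C9-C2 drops to a single bond, and C7-N8 drops from a triple to a double bond. N8-O4 is drawn as a single bond on both sides of the arrow.

What is new in the product? The isoxazoline `CC[C@@H:9]1[C:7](C(C)=O)=[N:8][O:4][C@H:2]1C` has a new ring, closed by C7-C9 and O4-C2, and it carries no formal charges. C7 keeps the acetyl group in the ring, and C9 and C2 are now stereocentres, each with its alkyl group and its hydrogen.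

Counted from the separated molecules; in this class two molecules meet at the saddle point; all at B3LYP-D3(BJ)/def2-SVP, geometries and harmonic frequencies too, as ideal gases at 298.15 K and 1 atm each. The Gibbs free energy of activation is the electronic barrier plus the changes in zero-point energy and thermal enthalpy, plus the entropy term, which is minus the temperature times the change in entropy. This reaction's barrier: 4.7 kcal/mol in electronic energy, 17.7 kcal/mol in free energy; the correction is +13.0 kcal/mol. By itself the entropy term is +12.6 kcal/mol: two molecules that moved freely are one unit at the saddle point, and that motion is now vibration. Over 1,460 counted reactions of the class: a median of +13.2 kcal/mol, +11.6 kcal/mol to +14.5 kcal/mol for four in five; here it lies inside that range. What to try on a further reaction of the class: add 13.2 kcal/mol, allow a margin of 1.6 kcal/mol; at least four cases in five stayed inside that. For this reaction the sum is 17.9 kcal/mol, the computed barrier 17.7 kcal/mol: a gap of 0.2 kcal/mol, inside the margin.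

How often such an estimate holds was counted on some computed cases of the class; for further cases it may hold less often.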